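In `N#Cc1ccc([N:5]=[N+:8]=[N-:1])cc1.C/[CH:6]=[CH:9]/C=O>>C[C@H:6]1[N:1]=[N:8][N:5](c2ccc(C#N)cc2)[C@@H:9]1C=O`, the azide nitrogen N5 carries a benzene ring with a cyano group at the opposite ring position, while the alkene carbons each carry one hydrogen, with a methyl group on C6 and a formyl group on C9. The step drawn here, read from left to right, is a 1,3-dipolar cycloaddition of an azide to an alkene.

Two molecules stand on the left of the arrow. One is the aryl azide `N#Cc1ccc([N:5]=[N+:8]=[N-:1])cc1`, a chain of three nitrogens that runs N5, N8, N1, with a formal positive charge on the central N8 and a formal negative charge on the terminal N1. The other is `C/[CH:6]=[CH:9]/C=O`, an aldehyde whose chain holds a carbon-carbon double bond, with the methyl and formyl groups drawn on opposite sides of C9-C6.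

One molecule stands on the right: `C[C@H:6]1[N:1]=[N:8][N:5](c2ccc(C#N)cc2)[C@@H:9]1C=O`, which contains a five-membered ring of three nitrogens and two carbons, in the sequence C6, N1, N8, N5, C9. Two bonds are new. N5-C9 forms between the aryl-bearing nitrogen and the formyl-bearing carbon, and N1-C6 forms between the terminal nitrogen and the methyl-bearing carbon. The drawing shows no pair of bonded atoms coming apart. C9-C6 drops to a single bond, and N5-N8 drops to a single bond. The ring's one double bond lies between N1 and N8, and the product carries no formal charges. N5 has three single bonds, to the benzene ring, N8 and C9. C6 and C9 are stereocentres, and the drawing specifies the configuration of each.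

Each reaction energy is taken between the separate, relaxed molecules of the two sides; the energies are electronic, in the gas phase; one set of geometries, optimised at B3LYP-D3(BJ)/def2-SVP, serves both levels. This step's reaction energy is -23.9 kcal/mol at M06-2X/def2-TZVP and -27.3 kcal/mol at ωB97M-V/def2-TZVP, a shift of -3.4 kcal/mol. Among the 636 steps counted for this class, the median shift is -3.4 kcal/mol and eight of ten fall between -4.0 kcal/mol and -2.8 kcal/mol; this step, one of those counted, lies inside that span. With a further step of this class in hand, take 3.4 kcal/mol off its reaction energy at M06-2X/def2-TZVP to estimate the one at ωB97M-V/def2-TZVP, allowing 0.6 kcal/mol (how far the span above reaches from its median); such a margin covers the move from one level to the other and says nothing of the error left at the second. Worked on this step, -23.9 kcal/mol less 3.4 kcal/mol makes -27.3 kcal/mol: the value at ωB97M-V/def2-TZVP, to the tenth.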